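Which bonds are made and broken in the step `COC[B@@H-:4](C)[N+:1](C)=[CH2:5]>>COC[B:4](C)[N:1](C)[CH3:5]`, and how high is its barrier? The bond H4-C5 has to be made and the bond B4-H4 has to be broken. As drawn, from left to right, this step is a hydride shift from boron to carbon in the Lewis adduct of a borane and an imine. The step starts from the Lewis adduct of the borane and the imine, and the B-N bond stays; the saddle point and the path are computed here for that adduct alone, in the gas phase. In the reactant, B4 bears the formal negative charge and four substituents: the hydrogen H4, a methyl group, a methoxymethyl group and N1. N1 bears the formal positive charge, a methyl group and B4, and a double bond joins it to C5, a methylene end with two hydrogens of its own. In the product, H4-C5 is the new bond and C5-N1 drops to a single bond: C5 is now a methyl group on N1. B4 is neutral with three substituents, and N1 is neutral. In this class one molecule passes through the saddle point; level, geometries and harmonic frequencies: B3LYP-D3(BJ)/def2-SVP, gas phase; both barriers count from the reactant at its lowest located minimum. The zero-point energy is the vibrational energy left at absolute zero; the saddle point's share less the starting point's is added to the electronic barrier. The electronic barrier of this step, 31.1 kcal/mol, becomes 29.7 kcal/mol with zero-point energy: the correction amounts to -1.4 kcal/mol. The class is counted over 108 steps: their median correction is -1.4 kcal/mol, and four in five of them fall between -1.7 kcal/mol and -0.9 kcal/mol; the step told here lies inside that range. For a further step of the class: its electronic barrier less 1.4 kcal/mol, margin 0.5 kcal/mol: enough in at least four of five counted steps. Here: 29.7 kcal/mol with the median correction, 29.7 kcal/mol by the calculation: 0.0 kcal/mol apart, inside the margin.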